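The bonds to be made and broken are named by the labels of the reaction as drawn: `C[C:1](=[O:4])[O:5][C:2]1([CH3:7])CCCC1>>C[C:1]([OH:4])=[O:5].C1CC[C:2](=[CH2:7])C1`. The step drawn here, read from left to right, is an ester pyrolysis (syn elimination of an acid from a carboxylic or carbonic ester).

The reactant `C[C:1](=[O:4])[O:5][C:2]1([CH3:7])CCCC1` is an acetate ester in which the acyl carbon C1 bears a methyl group, a double bond to O4 and a single bond to O5. O5 links C1 to C2, a member of a saturated ring of five carbon atoms. C2 carries no hydrogen: its four neighbours are O5, the methyl carbon C7 and two ring carbons. C7 bears three hydrogens, and H7 is one of them. The ring carbons beside C2 bear hydrogens as well, and the step as drawn leaves them untouched. No atom of the reactant carries a formal charge.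

Two bonds break, H7-C7 and C2-O5, and one bond forms, H7-O4. Three other bonds change their order. C7-C2 rises to a double bond. O5-C1 rises to a double bond, and C1-O4 drops to a single bond. At the saddle point the reacting atoms H7, O4, C1, O5, C2 and C7 form a ring of six atoms.

One molecule gives two. The first is acetic acid `C[C:1](=[O:5])[OH:4]`, whose hydroxyl group is new: O4 bears the former H7, and O5 is now the carbonyl oxygen on C1. The second is methylenecyclopentane `[CH2:7]=[C:2]1CCCC1`, whose five-membered ring is intact and whose new feature is the double bond from the ring carbon C2 to C7, a methylene end with two hydrogens.

Counted from the reactant at its lowest located minimum; in this class one molecule passes through the saddle point; all at B3LYP-D3(BJ)/def2-SVP in the gas phase, the geometries and harmonic frequencies too. Zero-point energy is what a molecule's vibrations keep at absolute zero; a barrier takes in its change from starting point to saddle point. A correction of -4.5 kcal/mol leads from 40.1 kcal/mol in electronic energy to 35.6 kcal/mol with zero-point energy. 208 reactions of the class are counted: their median correction is -4.7 kcal/mol, and four of five run from -5.1 kcal/mol to -4.2 kcal/mol. What to try on a further reaction of the class: take off 4.7 kcal/mol, allow a margin of 0.5 kcal/mol; at least four cases in five stayed inside that. 40.1 kcal/mol less 4.7 kcal/mol leaves 35.4 kcal/mol; computed: 35.6 kcal/mol; the gap, 0.2 kcal/mol, lies inside the margin.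

How often such an estimate holds was counted on some computed cases of the class; for further cases it may hold less often.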